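The 2-chlorophenyl member: `C[C:8]#[CH:4].Clc1ccccc1[S:1][OH:5]>>C/[CH:8]=[CH:4]/[S@:1](c1ccccc1Cl)=[O:5]`

The cyclopropyl member: `C[C:8]#[CH:4].C1CC1[S:1][OH:5]>>C/[CH:8]=[CH:4]/[S@:1](C1CC1)=[O:5]`

The pair shown is made of two reactions of a single class: each time, from left to right as drawn, a syn addition of a sulfenic acid to an alkyne over five centres, giving the vinyl sulfoxide.

One change separates the two structures: the group on S1 is 2-chlorophenyl in the 2-chlorophenyl member and cyclopropyl in the cyclopropyl member. The 2-chlorophenyl group carries its chlorine on the ring carbon next to the one bonded to S1. The cyclopropyl group is a three-membered carbon ring. On the left-hand side of each member stand two separate molecules: the alkyne, with its terminal carbon C4 and its inner carbon C8 carrying the methyl group, and the sulfenic acid, where S1 holds the group and O5, and O5 holds H5. On the right-hand side stands one molecule, the vinyl sulfoxide. In both members the right-hand side has the new bonds C8-H5 and C4-S1, and O5-H5 is gone. C8-C4 is drawn triple on the left and double on the right. The sulfur-oxygen bond is drawn single on the left and double on the right. On both sides the group is bonded directly to S1, an atom whose bonds change.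

The four reaction energies are electronic energies, computed for the gas phase; which member has the lower, that is the more negative, reaction energy is said only for differences above 1.0 kcal/mol; the four numbers rest on the structures optimised at B3LYP-D3(BJ)/def2-SVP; either member's reaction energy is a difference between the separate, relaxed molecules of the two sides: right-hand side less left-hand side.

At M06-2X/def2-TZVP, -24.3 kcal/mol is computed as the reaction energy of the 2-chlorophenyl member, -26.8 kcal/mol as that of the cyclopropyl member; the difference comes to 2.5 kcal/mol, and the lower value belongs to the cyclopropyl member.

For the reaction energy at ωB97M-V/def2-TZVP the calculation returns -27.7 kcal/mol for the 2-chlorophenyl member and -29.3 kcal/mol for the cyclopropyl member, so that the cyclopropyl member lies 1.6 kcal/mol lower.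

The cyclopropyl member's reaction energy less the 2-chlorophenyl member's equals the energy of an exchange on paper, in which the cyclopropyl member's reaction runs forwards and the 2-chlorophenyl member's backwards.

The step from M06-2X/def2-TZVP to ωB97M-V/def2-TZVP changes the reaction energy of the 2-chlorophenyl member by -3.4 kcal/mol and that of the cyclopropyl member by -2.5 kcal/mol; the difference between the two changes by 0.9 kcal/mol, from -2.5 kcal/mol to -1.6 kcal/mol.

In this class, where 279 pairs of 200 reactions are counted, this change of level shifts a reaction energy by 2.9 kcal/mol and the difference within a pair by 0.2 kcal/mol, median sizes; in eight pairs out of ten the difference changes by at most 0.7 kcal/mol; ranking is possible at M06-2X/def2-TZVP for 184 pairs: at ωB97M-V/def2-TZVP the ranking comes out the same in 170, opposite in none, too close to call in 14; the pairs counted for the class include this pair.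

Looking ahead to the next pair of this class, estimate the difference at ωB97M-V/def2-TZVP by the one at M06-2X/def2-TZVP; eight times out of ten the two lie within 0.7 kcal/mol; of the 184 ranked pairs the ranking survives in 170; a difference changes by 0.2 kcal/mol in the median, a reaction energy on its own shifts by 2.9 kcal/mol: at least twice as much; the 0.7 kcal/mol reflects how the differences scatter, not how accurate either level is.

Held against that rule, this pair's difference changes by 0.9 kcal/mol, outside the rule's 0.7 kcal/mol; at M06-2X/def2-TZVP as at ωB97M-V/def2-TZVP, the lower reaction energy belongs to the cyclopropyl member.

How often such an estimate holds was counted on some computed cases of the class; for further cases it may hold less often.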